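Step to study: `C[Se:8]c1ccco1.Clc1ccc([C:4](=[O:6])[O:3][OH:2])cc1>>C[Se@@:8](c1ccco1)=[O:2].Clc1ccc([C:4]([OH:6])=[O:3])cc1`.

The forecaster's first thought was that the selenium atom Se8 should attack O2 with its lone pair. The step drawn here, read from left to right, is an oxidation of a selenide to the selenoxide by a peracid. Partner A is `C[Se:8]c1ccco1`, which bears Se8, and partner B is `[O:6]=[C:4]([O:3][OH:2])c1ccc(Cl)cc1`, which bears O2, O3, C4, O6 and H2.

Reading the drawing: Se8 carries a methyl group and an oxygen-containing five-membered ring. O2 is the peroxide oxygen that carries H2. O3 links O2 to C4, and C4 also carries the carbonyl oxygen O6. A chlorine stands on the aryl ring that is attached to C4. Going across the arrow, Se8-O2 forms and H2-O6 forms, while O2-H2 and O2-O3 break. C4-O6 drops to a single bond and O3-C4 rises to a double bond.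

Back to the forecast. The forecaster reasoned that a soft, polarizable selenium with a high-lying lone pair would be a strong nucleophile toward a peroxide. It reasoned that the chlorine would make the peroxide oxygen more electrophilic and lower the barrier a bit further. The forecaster expected a strongly exothermic step that trades a weak oxygen-oxygen bond for a very strong selenium-oxygen bond. The forecaster concluded that the transition state should be early and the barrier above the preformed complex low. Se8-O2 should still be clearly longer there than in a finished selenoxide, and H2-O6 should still be long with the proton only partway toward O6.

Now the calculation, starting with the energies. The level is ωB97X-D/def2-SVP//B3LYP-D3(BJ)/def2-SVP in the gas phase and the energies are given in electronic energy, unless something else is named; a barrier is counted from the complex of the two partners. For the whole step the calculation has a -34.1 kcal/mol reaction energy in electronic energy between the minima at the two ends of the path at ωB97X-D/def2-SVP//B3LYP-D3(BJ)/def2-SVP in the gas phase. The path has a single stage.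

How high is the climb from the complex? With the saddle point and the minima on both sides kept as optimised at B3LYP-D3(BJ)/def2-SVP, the barrier in electronic energy above the complex of the two partners in the gas phase comes to 13.9 kcal/mol at B3LYP-D3(BJ)/def2-SVP, 10.6 kcal/mol at B3LYP-D3(BJ)/def2-TZVP, 16.4 kcal/mol at PBE0-D3(BJ)/def2-SVP, 20.0 kcal/mol at ωB97X-D/def2-TZVP and 22.7 kcal/mol at ωB97X-D/def2-SVP. The blind forecast of 10.0 kcal/mol for the barrier in electronic energy above the complex of the two partners at ωB97X-D/def2-SVP//B3LYP-D3(BJ)/def2-SVP in the gas phase was 12.7 kcal/mol too low.

Next the saddle point, bond by bond, beginning with the new link to selenium. The optimised structure has Se8-O2 measuring 2.28 Å at the transition state, and the finished bond has Se8-O2 measuring 1.68 Å at the product end of the path. The blind forecast of 2.05 Å for Se8-O2 at the transition state was 0.23 Å too short.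

On the proton's side, the path gives H2-O6 measuring 1.72 Å, with H2-O6 measuring 1.02 Å at the product end of the path to compare. The blind forecast of 1.55 Å for H2-O6 at the transition state was 0.17 Å too short.

The two bonds that break are worth a note of their own. The peroxide link runs from O2-O3 measuring 1.42 Å at the reactant end of the path to O2-O3 measuring 1.78 Å at the transition state. The bond that holds the proton on O2 runs from O2-H2 measuring 0.99 Å at the reactant end of the path to O2-H2 measuring 1.00 Å at the transition state.

Then the electrons. By bond order is meant the Wiberg bond order in the IAO basis, by charge the IAO charge, at B3LYP-D3(BJ)/def2-SVP. The orbitals of the separate partners come first: the gap from the HOMO of partner A to the LUMO of partner B at B3LYP-D3(BJ)/def2-SVP, 3.8 eV, is smaller than the gap from the HOMO of partner B to the LUMO of partner A at B3LYP-D3(BJ)/def2-SVP, 6.9 eV. At the saddle point, partner A has given up 0.41 e of charge at the transition state, and partner B has taken up 0.41 e of charge at the transition state. Selenium goes from a charge of 0.21 e on Se8 at the reactant end of the path to a charge of 0.52 e on Se8 at the transition state. On the peracid, O3 goes from a charge of -0.16 e on O3 at the reactant end of the path to a charge of -0.33 e on O3 at the transition state.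

Bond orders give the other view of the saddle point. The bond order of Se8-O2 at the transition state, 0.39, is larger than that of H2-O6, 0.12. The bond order of O2-O3 at the transition state, 0.55, is smaller than that of O2-H2, 0.74.

How far has each bond come? Se8-O2 stands at 35% of its change in bond order at the transition state, and O2-O3 stands at 44% of its change in bond order. H2-O6 stands at 9% of its change in bond order, and O2-H2 stands at 6% of its change in bond order. The four forming and breaking bonds have made 23% of their change in bond order on average. The blind forecast that the transition state would be early holds: the transition state is early.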